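`C[Si-:6](C)[S@@H+:5]CCc1cccc(F)c1`

Two bonds are at stake for you here, Si6-H5 and S5-H5, in the reaction `C[Si-:6](C)[S@@H+:5]CCc1cccc(F)c1>>C[SiH:6](C)[S:5]CCc1cccc(F)c1`. The step drawn here, read from left to right, is a shift of a hydrogen from sulfur to silicon in the Lewis adduct of a silylene with a single thiol molecule, the second half of the insertion into the S-H bond, computed in the gas phase. What do you see at Si6 on the left? Two methyl groups and S5, three neighbours in all, with a formal negative charge on the silicon. And at S5? Three neighbours as well: Si6, H5 and a methylene carbon, with a formal positive charge on the sulfur. That methylene carbon starts a chain of two methylene groups, and the second of them is bonded to a benzene ring. Where is the fluorine? On that ring, meta to the chain. Now read the right-hand side. S5-H5 breaks. Si6-H5 forms, and Si6 has four neighbours: two methyl groups, S5 and the former H5. S5 has two neighbours, Si6 and the methylene carbon. What has become of the formal charges? The product is drawn with none at all. Each barrier stands above the reactant at its lowest located minimum; the structures are the gas-phase ones throughout, and a solvent model is laid on them in single-point calculations; one level serves throughout, B3LYP-D3(BJ)/def2-SVP, and the energies are electronic. This step has a barrier of 9.2 kcal/mol in the gas phase and one of 10.4 kcal/mol in a conductor-like polarizable continuum model of toluene: the change of medium shifts the barrier by +1.2 kcal/mol. Across the 141 steps counted in this class, the shift of the barrier has +2.0 kcal/mol as its median and +1.5 kcal/mol to +2.4 kcal/mol as the span of eight in ten; this step, itself counted, lies below that span. Should a further step of the class come up, to get the barrier in the conductor-like model of toluene, add 2.0 kcal/mol to the one in the gas phase, plus or minus 0.5 kcal/mol, the farthest that the span runs from its median; such a margin leaves the continuum model's own error aside. On the present step 9.2 kcal/mol plus 2.0 kcal/mol comes out at 11.2 kcal/mol; in the conductor-like model of toluene the calculation finds 10.4 kcal/mol; the two lie 0.8 kcal/mol apart, outside the margin; had nothing been added, 1.2 kcal/mol would lie between the two.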